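Read off the drawn structures, the two dienes `[CH2:2]=[CH:9][C:3](=[CH2:5])c1ccccc1` and `[CH2:2]=[CH:9][C:3](=[CH2:5])C#N` carry a phenyl group and a cyano group on C3, and nothing else separates them. Each meets `C=C[CH:7]=[O:4]`, and the carbon-oxygen double bond of that aldehyde is the part that reacts: C7 bonds to the diene end C5, and O4 bonds to the other end, C2. The new bonds are C5-C7 and C2-O4. C7-O4, C5-C3 and C9-C2 each drop to a single bond, and C3-C9 rises to a double bond. The varied group thus sits on an atom that forms no new bond, and that atom is joined directly to C5. At the transition state the reacting atoms form a ring of six atoms, endo in both members.

The forecaster reasoned that the diene would donate into the empty orbital of the carbonyl, with positive character gathering over C3, C9 and C2. It expected the phenyl group to raise the donor orbital of the diene and to spread that positive charge through the ring. The forecaster reasoned that the cyano group would do the opposite, lowering the donor orbital and destabilising positive character at C3. It expected a gap in favour of the phenyl member and put a figure on that gap.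

What follows is electronic energy at ωB97M-V/def2-TZVP on geometries from B3LYP-D3(BJ)/def2-SVP in the gas phase wherever nothing else is named, with each barrier counted from the separated molecules. The blind forecast that the phenyl member would have the lower barrier holds: the barrier in electronic energy above the separated molecules at ωB97M-V/def2-TZVP//B3LYP-D3(BJ)/def2-SVP in the gas phase for the cyano member, 28.0 kcal/mol, is higher than that for the phenyl member, 25.2 kcal/mol. As to the size of the gap, the blind forecast of 3.0 kcal/mol for the gap by which the phenyl member would lie below the other, both barriers taken in electronic energy above the separated molecules at ωB97M-V/def2-TZVP//B3LYP-D3(BJ)/def2-SVP in the gas phase, came out 0.2 kcal/mol too large, which counts as a hit. Going from phenyl to cyano on C3, the barrier in electronic energy above the separated molecules at ωB97M-V/def2-TZVP//B3LYP-D3(BJ)/def2-SVP in the gas phase of the cyano member lies 2.8 kcal/mol above that of the phenyl member.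

The transition state of each member comes next. C5-C7 stands beside the varied atom and C2-O4 closes at the other end of the diene; these are the bonds to ask about, then the charges. By bond order is meant the Wiberg bond order in the IAO basis, by charge the IAO charge, at B3LYP-D3(BJ)/def2-SVP. The two members are about the same in the C5-C7 distance, the C2-O4 distance, the charge on C5, the charge on C2 and the charge on C7, all at the transition state. The oxygen O4 carries a charge of -0.44 e on O4 at the transition state of the phenyl member, against a charge of -0.42 e on O4 at the transition state of the cyano member. As for the position along the path, the transition state is central in both members.

The step ends at the ring products `C=C[C@@H]1CC(c2ccccc2)=CCO1` and `C=C[C@@H]1CC(C#N)=CCO1`. The reaction energy in electronic energy between the separate, relaxed molecules of the two sides at ωB97M-V/def2-TZVP//B3LYP-D3(BJ)/def2-SVP in the gas phase for the phenyl member, -25.6 kcal/mol, and that for the cyano member, -25.9 kcal/mol, are about the same. Finally, the barrier in electronic energy above the separated molecules at B3LYP-D3(BJ)/def2-SVP in the gas phase for the cyano member, 22.2 kcal/mol, is higher than that for the phenyl member, 19.5 kcal/mol.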